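`Brc1ccc(-[c:2]2[n:1][n:11][cH:10][n:9][n:6]2)cc1.CO[C:5]#[CH:3]>>CO[C:5]1=[CH:3][C@:2]2(c3ccc(Br)cc3)[N:1]=[N:11][C@H:10]1[N:9]=[N:6]2`

`Br[c:2]1[n:1][n:11][cH:10][n:9][n:6]1.CO[C:5]#[CH:3]>>CO[C:5]1=[CH:3][C@:2]2(Br)[N:1]=[N:11][C@H:10]1[N:9]=[N:6]2`

The pair shown is made of two reactions of a single class: each time, from left to right as drawn, a Diels-Alder reaction of an azine with an alkyne.

Common to the 4-bromophenyl member and the bromo member: the left-hand side pairs a tetrazine ring, running C2, N1, N11, C10, N9, N6 and back to C2, with methoxyacetylene, whose C3 carries a hydrogen and whose C5 carries the methoxy group. C10 of the ring carries a hydrogen in both. The right-hand side is one molecule, a bicycle with C2 and C10 as bridgeheads, joined by three two-atom bridges: N1-N11, N6-N9 and C3-C5.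

Now the bonds, told once for both members. Two bonds form: C2-C3 and C10-C5. None breaks as drawn: every atom pair bonded on the left is still bonded on the right. C3-C5 is a triple bond on the left and a double bond on the right. The six ring bonds of the tetrazine are drawn alike on the left. On the right, C2-N1, C2-N6, N9-C10 and N11-C10 have each dropped to a single bond, and N1-N11 and N6-N9 have each risen to a double bond.

The one changed group stands on C2, on both sides of the reaction, so it sits on an atom whose bonds change. In the bromo member it is a bromine bonded straight to C2. In the 4-bromophenyl member a phenyl ring is bonded to C2 through one of its carbons, and the bromine is on the ring carbon opposite that one, further off from C2.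

Right-hand side less left-hand side, taken between the separate, relaxed molecules of the two sides: that is either member's reaction energy; the four reaction energies are computed at B3LYP-D3(BJ)/def2-SVP for the gas phase; structures are not part of the comparison: reactants and products are those of B3LYP-D3(BJ)/def2-SVP, and so are the harmonic frequencies; two reaction energies within 1.0 kcal/mol of each other are too close to call; otherwise the more negative one is named as the lower; zero-point correction means adding, for each molecule, the energy that its harmonic vibrations keep at absolute zero.

In electronic energy the reaction energy of the 4-bromophenyl member is -43.2 kcal/mol and that of the bromo member -48.3 kcal/mol; the difference comes to 5.1 kcal/mol, and the lower value belongs to the bromo member.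

The reaction energies in the zero-point-corrected energy are -40.1 kcal/mol (the 4-bromophenyl member) and -44.8 kcal/mol (the bromo member); the difference comes to 4.7 kcal/mol, and the lower value belongs to the bromo member.

The bromo member's reaction energy less the 4-bromophenyl member's equals the energy of an exchange on paper, in which the bromo member's reaction runs forwards and the 4-bromophenyl member's backwards.

As the kind of energy changes, the 4-bromophenyl member's reaction energy shifts by +3.1 kcal/mol, the bromo member's by +3.5 kcal/mol: the difference goes from -5.1 kcal/mol to -4.7 kcal/mol, a change of 0.4 kcal/mol.

In this class, where 100 pairs of 84 reactions are counted, the median sizes are 3.5 kcal/mol for the shift of a reaction energy and 0.3 kcal/mol for the change of a difference; in eight pairs out of ten the change stays at 0.5 kcal/mol or less; a lower member can be named in electronic energy in 82 pairs: in the zero-point-corrected energy the same member is lower in 75, the other in none, and the call is too close in 7; this pair is one of the pairs counted for the class.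

For a pair of the class that was not counted, the difference in electronic energy serves as the estimate in the zero-point-corrected energy, to within 0.5 kcal/mol eight times out of ten; in 75 of the 82 ranked pairs the lower member stays the same; for a single reaction energy the median shift is 3.5 kcal/mol: at least twice a difference's 0.3 kcal/mol; the counts compare one setting with the other and give no verdict on the harmonic treatment.

In this pair the difference changes by 0.4 kcal/mol, within the rule's 0.5 kcal/mol; the bromo member stays the lower member, in electronic energy and in the zero-point-corrected energy.

How often such an estimate holds was counted on some computed cases of the class; for further cases it may hold less often.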